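At the reactant end of the path, before any bond has started to change, the two molecules are still those on the left of `C=CC[N+:5](=[CH2:8])[O-:3].C/[CH:4]=[CH:1]/[N+](=O)[O-]>>C=CC[N:5]1[CH2:8][C@H:4](C)[C@@H:1]([N+](=O)[O-])[O:3]1`. As drawn, from left to right, this step is a 1,3-dipolar cycloaddition of a nitrone to an alkene.

The nitrone is `C=CC[N+:5](=[CH2:8])[O-:3]`. Its nitrogen, N5, carries the formal positive charge and has three neighbours: the methylene carbon C8, joined by a double bond; O3, joined by a single bond and carrying the formal negative charge; and the methylene end of an allyl group. C8 bears two hydrogens and nothing else. The terminal double bond of the allyl group is drawn unchanged on both sides of the reaction, and it stands outside the bonds that change in this step.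

The alkene is `C/[CH:4]=[CH:1]/[N+](=O)[O-]`. C4 bears a methyl group and one hydrogen, C1 bears a nitro group and one hydrogen, and the methyl and nitro groups are drawn trans across the C4-C1 double bond. The nitro group has formal charges of its own, and these stay as drawn on both sides.

Two bonds form in this step. C8-C4 joins the methylene end of the nitrone to the carbon that bears the methyl group, and O3-C1 joins the nitrone oxygen to the carbon that bears the nitro group. C8-N5 drops to a single bond, and C4-C1 drops to a single bond. N5-O3 is drawn as a single bond on both sides.

The product is `C=CC[N:5]1[CH2:8][C@H:4](C)[C@@H:1]([N+](=O)[O-])[O:3]1`, in which a ring of five atoms closes through N5, C8, C4, C1 and O3. The formal charges on N5 and O3 are gone from this structure. In the ring, N5 retains the allyl group and C8 is a methylene group between N5 and C4. C4 bears the methyl group, and C1 bears the nitro group and is bonded to O3, so the methyl and nitro groups stand on neighbouring ring atoms. C4 and C1 are both stereocentres, with the configurations given in the drawing.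

The drawings settle the connectivity of both ends; how the changes are spread along the path is a separate matter. At the saddle point the reacting atoms form a ring of five atoms, and the transition state is exo.

A bond's progress is the share made of its change in Wiberg bond order from end to end of the path; the energies, electronic, in the gas phase, at B3LYP-D3(BJ)/def2-SVP, count from the complex of the two partners. The step has a barrier of 11.0 kcal/mol and a reaction energy of -22.7 kcal/mol. The saddle point in numbers: C8-C4 2.00 Å (bond order 0.49) and O3-C1 2.22 Å (bond order 0.29). The 415 steps of its class, computed alike, have a median of 39% for how far the two forming bonds have come at the saddle point, and eight of ten lie between 30% and 42%; here it is 37% on the mean: this step lies inside that span. Halved at the median of their reaction energies, -20.9 kcal/mol, these steps show a median of 37% at the saddle points of the more downhill half and of 41% in the other half: in this class the bonds have come less far at the saddle points of the more downhill steps; this step is of the more downhill half. Three classes, computed alike and ordered by their median reaction energies, each with that median and, behind it, the median of how far the bonds have come at its saddle points: 65 steps of the kind a loss of carbon dioxide from a dioxazolone to an isocyanate (the Lossen type): -46.0 kcal/mol, 45%; this step's own class, 415 steps: -20.9 kcal/mol, 39%; 67 steps of the kind a [1,7]-sigmatropic hydrogen shift: -3.7 kcal/mol, 49%. Eight of ten or more of the steps of this step's class keep within 9 points of its median; allow for as much on a next step of the class; less far the more downhill that next step is.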